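`C[C:9]1(C)[N:7]=[N:3][C:8](CC#N)(CC#N)[S:5]1`

A: C9 carries two methyl groups and C8 carries two cyanomethyl groups. S5 bridges these two carbons, and N7 and N3 form the azo unit between them. The ring has five atoms. The step as drawn runs `C[C:9]1(C)[N:7]=[N:3][C:8](CC#N)(CC#N)[S:5]1>>C[C:9](C)=[S+:5][C-:8](CC#N)CC#N.[N:7]#[N:3]`.

B: Which bonds go?

A: C9-N7 breaks and N3-C8 breaks, and N7 and N3 leave as dinitrogen. On the right, C9 and S5 are drawn with a double bond, S5 bears the positive charge and C8 the negative one. The step drawn here, read from left to right, is a loss of dinitrogen from a 2,5-dihydro-1,3,4-thiadiazole to a reactive thiocarbonyl ylide, which goes on to a thiirane in the Barton-Kellogg olefination.

B: What would one expect from the structures alone?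

A: The forecaster reasoned that a stretched C9-N7 would put electron deficiency on a tertiary carbon beside sulfur, whose lone pairs could donate into it. It expected the cyanomethyl groups to support the negative charge that would appear on C8. The forecaster concluded that C9-N7 would lengthen first and that N3-C8 would follow later on the same path.

B: Would an intermediate lie between the two cleavages?

A: The forecaster reasoned that the second bond would have no reason to survive once the first had gone, so it expected one stage.

B: And the height and the position of the transition state?

A: The forecaster expected the sulfur lone pair and the two methyl groups to assist the first cleavage, and it judged the barrier from that. It expected a central transition state, midway between reactant and products.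

B: Then let us walk the path. On what footing do the numbers stand?

A: The level is B3LYP-D3(BJ)/def2-SVP in the gas phase and the energies are given in electronic energy, unless something else is named; a barrier is counted from the minimum at the reactant end of the path. Also, the bond orders are of Wiberg's kind, in the IAO basis.

B: Take C9-N7 and N3-C8 near the start of the stretch.

A: 2% into the stretch of the path in which the bonds change, the electronic energy at B3LYP-D3(BJ)/def2-SVP in the gas phase stands at 10.0 kcal/mol above the minimum at the reactant end of the path; C9-N7 is 1.50 Å long (bond order 0.95), N3-C8 is 1.60 Å long (0.89).

B: Where does the transition state lie?

A: The transition state lies at 43% of the stretch of the path in which the bonds change.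

B: What do C9-N7 and N3-C8 look like at that point?

A: 43% into the stretch of the path in which the bonds change, the electronic energy at B3LYP-D3(BJ)/def2-SVP in the gas phase stands at 30.7 kcal/mol above the minimum at the reactant end of the path; C9-N7 is 2.02 Å long (bond order 0.42), N3-C8 is 2.10 Å long (0.40).

B: Do the two breaking bonds change together or one after the other?

A: N3-C8 and C9-N7 are about equally far along at the transition state. Along the stretch, C9-N7 is half changed at 39% of the stretch of the path in which the bonds change, and N3-C8 is half changed at 37% of that stretch. The blind forecast that C9-N7 would change before N3-C8 along the path stays open: the calculation does not settle it.

B: What about the place of the saddle point?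

A: On that measure, the blind forecast that the transition state would be central holds: the two breaking bonds have made 58% of their change in bond order at the transition state, on average: by that measure (under 40% early, over 60% late) it is central; where it lies on the way, in per cent of the stretch, is another measure. The blind forecast that the path would run in one stage holds: the path runs in one stage.

B: And the remainder of the path?

A: Finally, at 43% of the stretch of the path in which the bonds change the path is not yet at its end: the energy there lies 19.3 kcal/mol above the minimum at the product end of the path. Computed, the step has a reaction energy of 11.4 kcal/mol in electronic energy between the minima at the two ends of the path at B3LYP-D3(BJ)/def2-SVP in the gas phase.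

B: How high is the barrier?

A: The calculation gives a 35.6 kcal/mol barrier in electronic energy above the minimum at the reactant end of the path at ωB97M-V/def2-TZVP//B3LYP-D3(BJ)/def2-SVP in the gas phase. The path itself has a 30.7 kcal/mol barrier in electronic energy above the minimum at the reactant end of the path at B3LYP-D3(BJ)/def2-SVP in the gas phase. The blind forecast of 27.0 kcal/mol for the barrier in electronic energy above the minimum at the reactant end of the path at B3LYP-D3(BJ)/def2-SVP in the gas phase lies 3.7 kcal/mol under the calculated value. This step's reaction energy is better taken from ωB97M-V/def2-TZVP, which on the same geometries gives +9.2 kcal/mol.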